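Two bonds have to break in `CC[C:2]1=[CH:13][CH:12]=[C:11](C)[CH2:1][CH2:10]1.[CH:9]#[CH:6]>>CC[c:2]1[cH:13][cH:12][c:11](C)[cH:1][cH:10]1.[CH2:9]=[CH2:6]`, H1-C1 and C10-H10, and two have to form, H1-C9 and H10-C6. As drawn, from left to right, this step is a transfer of two hydrogens from a cyclohexadiene to an alkyne, drawn as one step. Partner A is `CC[C:2]1=[CH:13][CH:12]=[C:11](C)[CH2:1][CH2:10]1`, which bears C1, C2, H1, H10, C10, C11, C12 and C13, and partner B is `[CH:9]#[CH:6]`, which bears C6 and C9.

Let us read the drawing slowly. Partner A is a six-membered ring with an ethyl group and a methyl group on it. C1 and C10 are neighbours in that ring, and each gives up one hydrogen. The ethyl group stands on C2, which is bonded to C10, and the methyl group stands on C11, which is bonded to C1. Partner B has only two carbons, C6 and C9, joined by a triple bond, and each of them takes one hydrogen: H10 goes to C6 and H1 goes to C9. On the right, C9-C6 is a double bond.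

That leaves us with plenty to ask. How far do the hydrogens travel to reach the saddle point? Do the two move as a pair, or does one run ahead of the other? Where between the two ends does the saddle point lie? Which partner gives electrons? And how high is the climb?

We begin with distances. In partner A the calculation starts from an H1-C1 distance of 1.10 Å at the reactant end of the path and a C10-H10 distance of 1.11 Å. The optimised saddle point, which has a single imaginary frequency of 1256i cm-1, shows 1.52 Å for H1-C9 and 1.51 Å for H10-C6 and 1.25 Å for H1-C1 and 1.26 Å for C10-H10 at the transition state.

A word on our measures: the charges are IAO charges and the bond orders are of Wiberg's kind, in the IAO basis, at B3LYP-D3(BJ)/def2-SVP. On the side of partner B, the bond order of H1-C9 at the transition state, 0.31, and that of H10-C6, 0.32, are about the same. On the side of partner A, the bond order of H1-C1 at the transition state, 0.61, and that of C10-H10, 0.60, are about the same. The triple bond of partner B now shows C9-C6 with a bond order of 2.48 at the transition state, and in the ring we read C2-C13 with a bond order of 1.68 and C1-C10 with a bond order of 1.12.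

Now we can place the saddle point on the path. On average the four forming and breaking bonds stand at 34% of their change in bond order, and the transition state is early. What about the pair? Along the path H1-C1 and C10-H10 change together, and along the path H10-C6 and H1-C9 change together. The path runs in one stage.

Which way does the charge go? Partner A has given up 0.12 e of charge at the transition state, and partner B has taken up 0.12 e of charge at the transition state. The frontier orbitals of the separate partners belong beside that: the gap from the HOMO of partner A to the LUMO of partner B at B3LYP-D3(BJ)/def2-SVP, 6.4 eV, is smaller than the gap from the HOMO of partner B to the LUMO of partner A at B3LYP-D3(BJ)/def2-SVP, 7.4 eV.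

Then the climb. Unless something else is named, an energy here is an electronic energy with zero-point energy at ωB97X-D/def2-TZVP on geometries from B3LYP-D3(BJ)/def2-SVP in the gas phase and a barrier is counted from the separated molecules. The calculation gives a 28.5 kcal/mol barrier above the separated molecules, in electronic energy with zero-point energy at ωB97X-D/def2-TZVP//B3LYP-D3(BJ)/def2-SVP in the gas phase. Where does the step end? We close the board with a reaction energy of -48.9 kcal/mol between the separate, relaxed molecules of the two sides, in electronic energy with zero-point energy at ωB97X-D/def2-TZVP//B3LYP-D3(BJ)/def2-SVP in the gas phase.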